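`Br[C:3]([CH:4]=[CH2:5])=[CH2:6].CO/[CH:9]=[CH:8]/C=O`

The forecaster's first thought was that this should be a cycloaddition closing a ring in a single transition state. The forecaster pictured a four-carbon unit with bromine on its inner carbon C3 adding across an alkene with a methoxy group on C9 and an aldehyde group on C8.

For my own bookkeeping, read off the drawings: partner A is `[CH2:5]=[CH:4][C:3](=[CH2:6])Br`, which bears C3, C4, C5 and C6, and partner B is `CO/[CH:9]=[CH:8]/C=O`, which bears C8 and C9. The whole reaction is `Br[C:3]([CH:4]=[CH2:5])=[CH2:6].CO/[CH:9]=[CH:8]/C=O>>CO[C@H:9]1[CH2:5][CH:4]=[C:3](Br)[CH2:6][C@@H:8]1C=O`. C5-C9 forms and C6-C8 forms, which closes a six-membered ring in the product. C4-C3 rises to a double bond, while C3-C6, C4-C5 and C8-C9 drop from double to single bonds.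

Now the reasoning toward the barrier. The forecaster reasoned that the methoxy group would push electron density into the alkene and partly cancel the pull of the aldehyde group. It reasoned that the bromine would withdraw a little from the four-carbon unit and give back weakly through its lone pairs. Both effects were expected to put the barrier above that of an unsubstituted pair of the same kind.

On the lengths, the forecaster argued that the aldehyde group would pull density from C9 through the conjugated chain, so that C9 should be the electrophilic end of the alkene. The contact at C9 was therefore expected to be the shorter of the two at the saddle point, and the contact at C8 was expected to be the longer. The forecaster thought the methoxy group on C9 would resist bond formation there, so that the difference should be clear but not extreme.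

On the look of the transition state, the forecaster judged that such a barrier with a ring closure releasing a fair amount of energy should put the saddle point near the middle of the path.

That is all of the forecast; next the geometry. The optimised saddle point has the reacting atoms in a ring of six, in the exo arrangement, and the aldehyde's carbonyl group s-cis to the reacting C8-C9 double bond, with a single imaginary frequency of 525i cm-1. Take the bond at the methoxy-bearing carbon: the structure shows a C5-C9 distance of 2.06 Å at the transition state. The forecast of 2.15 Å for C5-C9 is 0.09 Å longer than the calculated value and counts as a hit. The other new bond joins the aldehyde-bearing carbon to the methylene end next to C3, and there the calculation finds a C6-C8 distance of 2.32 Å. For this one, the forecast of 2.45 Å for C6-C8 is 0.13 Å longer than the calculated value and counts as a hit.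

Energies need a convention before anything else: energies are given in enthalpy at ωB97M-V/def2-TZVP//B3LYP-D3(BJ)/def2-SVP in the gas phase, unless something else is named, and a barrier is counted from the separated molecules. The height of the saddle point depends on the method, so I note the whole set: on the geometries optimised at B3LYP-D3(BJ)/def2-SVP, the saddle point's and those of the minima on both sides, the barrier in enthalpy above the separated molecules in the gas phase comes to 17.6 kcal/mol at B3LYP-D3(BJ)/def2-SVP, 27.7 kcal/mol at B3LYP/6-31G(d), 20.9 kcal/mol at ωB97X-D/def2-SVP, 25.5 kcal/mol at ωB97X-D/def2-TZVP and 24.6 kcal/mol at ωB97M-V/def2-TZVP. The value I will keep as reference is a barrier in enthalpy above the separated molecules at ωB97M-V/def2-TZVP//B3LYP-D3(BJ)/def2-SVP in the gas phase that comes to 24.6 kcal/mol. Set against that number, the blind forecast of 22.0 kcal/mol for the barrier in enthalpy above the separated molecules at ωB97M-V/def2-TZVP//B3LYP-D3(BJ)/def2-SVP in the gas phase lies 2.6 kcal/mol under the calculated value. On the far side of the step stands a reaction energy in enthalpy between the separate, relaxed molecules of the two sides at ωB97M-V/def2-TZVP//B3LYP-D3(BJ)/def2-SVP in the gas phase that comes to -35.6 kcal/mol.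

Last question: where along the path does the saddle point sit? A note on definitions: the bond orders are of Wiberg's kind, in the IAO basis and the charges are IAO charges, at B3LYP-D3(BJ)/def2-SVP. Bond by bond, C5-C9 stands at 46% of its change in bond order at the transition state, and C6-C8 stands at 35% of its change in bond order. Averaged, the two forming bonds have made 41% of their change in bond order on average. The blind forecast that the transition state would be central holds: this is a central transition state.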